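The ring of atoms in which the bonds change has to be read off the reaction as drawn: `COC(=O)[C:1](C#N)=[N+:4]=[N-:3].CC(=O)[C:8](C)=[CH2:7]>>COC(=O)[C@@:1]1(C#N)[N:4]=[N:3][CH2:7][C@:8]1(C)C(C)=O`. At the saddle point the reacting atoms C1, N4, N3, C7 and C8 form a ring of five atoms. As drawn, from left to right, this step is a 1,3-dipolar cycloaddition of a diazo compound to an alkene. What do the structures themselves say? C1 carries the ester group and the cyano group and is bonded to N4, which bears the formal plus charge; N3, at the end of the chain, bears the formal minus charge. In the other molecule C8 carries a methyl group and an acetyl group, and C7 is the methylene end. Two bonds form, C1-C8 and N3-C7. C1-N4 drops to a single bond, and C8-C7 drops to a single bond.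

What has to be known next is where the structures come from. The saddle point and the minima on both sides were optimised at B3LYP-D3(BJ)/def2-SVP, and every other level is a single point on those geometries. How high is the barrier, what does the step release or cost, and how far do these numbers differ from level to level? What follows is electronic energy at B3LYP-D3(BJ)/def2-SVP in the gas phase wherever nothing else is named, with each barrier counted from the separated molecules.

The optimised saddle point lies at a barrier of 14.6 kcal/mol in electronic energy above the separated molecules at B3LYP-D3(BJ)/def2-SVP in the gas phase. For the two ends of the step, the calculation has a reaction energy in electronic energy between the separate, relaxed molecules of the two sides at B3LYP-D3(BJ)/def2-SVP in the gas phase that comes to -17.6 kcal/mol.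

Can that barrier be taken as the only number? The next level to ask is M06-2X/def2-TZVP. Single points on those geometries bring a barrier of 23.2 kcal/mol in electronic energy above the separated molecules at M06-2X/def2-TZVP//B3LYP-D3(BJ)/def2-SVP in the gas phase. How large is the shift? From B3LYP-D3(BJ)/def2-SVP to M06-2X/def2-TZVP//B3LYP-D3(BJ)/def2-SVP the barrier, counted from the separated molecules, rises by 8.6 kcal/mol; both barriers are in electronic energy in the gas phase. The two ends of the step then stand at a reaction energy in electronic energy between the separate, relaxed molecules of the two sides at M06-2X/def2-TZVP//B3LYP-D3(BJ)/def2-SVP in the gas phase that comes to -18.2 kcal/mol.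

One level remains, ωB97X-D/6-311+G(d,p), and the same questions apply to it. Single points on the same geometries bring a barrier of 20.9 kcal/mol in electronic energy above the separated molecules at ωB97X-D/6-311+G(d,p)//B3LYP-D3(BJ)/def2-SVP in the gas phase. And the shift? From B3LYP-D3(BJ)/def2-SVP to ωB97X-D/6-311+G(d,p)//B3LYP-D3(BJ)/def2-SVP the barrier, counted from the separated molecules, rises by 6.3 kcal/mol; both barriers are in electronic energy in the gas phase. For the two ends of the step, the last number is a reaction energy in electronic energy between the separate, relaxed molecules of the two sides at ωB97X-D/6-311+G(d,p)//B3LYP-D3(BJ)/def2-SVP in the gas phase that comes to -22.4 kcal/mol.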